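`C[c:3]1[n:8][n:4][cH:5][n:7][n:1]1.C[C:11](C(F)(F)F)=[CH2:2]>>C[C@:3]12[N:8]=[N:4][C@H:5]([N:7]=[N:1]1)[CH2:2][C@:11]2(C)C(F)(F)F`

`C[c:3]1[n:8][n:4][cH:5][n:7][n:1]1.C[C:11](C)=[CH2:2]>>C[C@:3]12[N:8]=[N:4][C@H:5]([N:7]=[N:1]1)[CH2:2][C:11]2(C)C`

Read from left to right, both reactions drawn here are of one class: each is a Diels-Alder reaction of an azine with an alkene or allene.

The two structures differ at one position: C11 carries a trifluoromethyl group in the trifluoromethyl member and a second methyl group in the methyl member. In both members the azine is a tetrazine, a six-membered ring of four nitrogen atoms and two carbon atoms, running C3, N8, N4, C5, N7, N1. C3 bears a methyl group and C5 a hydrogen. The alkene has a methylene end, C2, doubly bonded to C11, and C11 also holds one methyl group beside the group that varies. Two bonds form in each reaction, C3-C11 and C5-C2, and these join the alkene carbons across the ring. No atom leaves either molecule. C11-C2 drops to a single bond. The ring bonds C3-N1, C3-N8, N7-C5 and N4-C5 each drop to a single bond, and N1-N7 and N8-N4 each rise to a double bond. The varied group stands directly on C11, a reacting atom that gains a bond, and C2 is its neighbour. Each product is a bicycle in which three two-atom bridges link C3 and C5: N8 and N4, N1 and N7, C11 and C2.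

Every barrier below is an electronic energy at B3LYP-D3(BJ)/def2-SVP; both media use one set of geometries, optimised in the gas phase; both members' barriers are counted from the separated molecules; two barriers that lie 1.0 kcal/mol or less apart count as too close to call. In the gas phase the calculation gives 13.7 kcal/mol for the trifluoromethyl member and 10.6 kcal/mol for the methyl member: the methyl member has the lower barrier, by 3.1 kcal/mol. For the trifluoromethyl member the barrier in a conductor-like polarizable continuum model of acetonitrile is 13.4 kcal/mol, for the methyl member it is 9.4 kcal/mol: the two lie 4.0 kcal/mol apart, and the methyl member has the lower barrier. Going from the gas phase to the conductor-like model of acetonitrile, the barrier of the trifluoromethyl member moves by -0.3 kcal/mol, that of the methyl member by -1.2 kcal/mol; the gap between the two, counted as the methyl member's barrier less the trifluoromethyl member's, changes from -3.1 kcal/mol to -4.0 kcal/mol, by 0.9 kcal/mol. Over 406 counted pairs, made of 314 reactions of this class, the median size of a barrier's move is 1.1 kcal/mol, that of a gap's move 0.7 kcal/mol; 1.4 kcal/mol or less is the move of eight gaps in ten; counted over the 254 pairs whose gap is called in the gas phase: the same order in the conductor-like model of acetonitrile in 192, the other order in 5, too close to call in 57; the count takes in this pair too. For a further pair of this class, what the gap is in the gas phase serves as the estimate in the conductor-like model of acetonitrile, and eight of ten stay within 1.4 kcal/mol of that; the barriers themselves move somewhat further: 1.1 kcal/mol in the median against 0.7 kcal/mol, less than twice as far; these numbers are on the change of medium alone, not on how true the continuum model is. Here the gap moves by 0.9 kcal/mol, which is within the allowance of 1.4 kcal/mol; the pair's order holds: the methyl member has the lower barrier in the gas phase and in the conductor-like model of acetonitrile.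

How often such an estimate holds was counted on some computed cases of the class; for further cases it may hold less often.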